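`Br[C:1]#[N+:6][O-:5].CC/[CH:2]=[CH:3]\C`

I start with the ring. Five atoms take part: C1, N6 and O5 from one molecule, C2 and C3 from the other. Going round, I read C1, C2, C3, O5, N6 and back to C1.

Now the molecules. One is `Br[C:1]#[N+:6][O-:5]`. A bromine sits on C1. C1 is triply bonded to N6 as drawn. N6 carries a formal positive charge, O5 a formal negative one. The other molecule is `CC/[CH:2]=[CH:3]\C`. C2 bears an ethyl group, C3 a methyl group, and a double bond joins them.

The product is `CC[C@H:2]1[C:1](Br)=[N:6][O:5][C@H:3]1C`. I compare it with the starting structures, bond by bond. C1-C2 forms. O5-C3 forms. C1-N6 drops to a double bond. C2-C3 drops to a single bond. The bromine stays on C1, the ethyl group on C2, the methyl group on C3. That makes two new bonds, and they close a ring of five atoms in the product.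

What do I still want to know? Where on the path does the transition state lie? How long are C1-C2 and O5-C3 there? How high is the climb? Does the path show one stage or several? And where does each new bond reach the midpoint of its change?

I fix my terms: by bond order is meant the Wiberg bond order in the IAO basis, by charge the IAO charge. For the energies, energies are given in electronic energy at B3LYP-D3(BJ)/def2-SVP in the gas phase, unless something else is named, and a barrier is counted from the complex of the two partners.

I walk from the reactant end. I begin with the position of the saddle point: the transition state lies at 27% of the stretch of the path in which the bonds change. I stop at that place and look at the two gaps between the molecules. In the calculation, 27% into the stretch of the path in which the bonds change, the electronic energy at B3LYP-D3(BJ)/def2-SVP in the gas phase stands at 10.4 kcal/mol above the complex of the two partners; C1-C2 is 2.30 Å long (bond order 0.24), O5-C3 is 2.44 Å long (0.17). On the question of position, judged by how far the bond changes have come, the transition state is early.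

Now the height. The computed path has a barrier of 10.4 kcal/mol in electronic energy above the complex of the two partners at B3LYP-D3(BJ)/def2-SVP in the gas phase. With the second method on the same geometry I get a barrier of 13.8 kcal/mol in electronic energy above the complex of the two partners at ωB97M-V/def2-TZVP//B3LYP-D3(BJ)/def2-SVP in the gas phase.

Next, the shape of what lies beyond the saddle point. According to the calculation, the path runs in one stage.

Then the midpoints, one bond at a time. For the carbon-carbon contact, C1-C2 reaches half of its change at 45% of the stretch of the path in which the bonds change. For the oxygen-carbon contact, O5-C3 reaches half of its change at 54% of that stretch.

One stop remains, toward the product end. I look again at the same two distances and their bond orders, and at where the energy stands against the complex. At that stop, 77% into the stretch of the path in which the bonds change, the electronic energy at B3LYP-D3(BJ)/def2-SVP in the gas phase stands at 17.9 kcal/mol below the complex of the two partners; C1-C2 is 1.70 Å long (bond order 0.87), O5-C3 is 1.93 Å long (0.66).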